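The reactant `[CH2:4]=[CH:9]/[CH:6]=[CH:7]/CCCC[C:1](=[CH2:3])C(F)(F)F` has a trifluoromethyl group on C1, and C1 also carries a chain of four methylene groups. The third neighbour of C1 is C3, a methylene end tied to it by a double bond. The chain runs on to C7, which holds one hydrogen and opens a diene of four carbons: C7 is double-bonded to C6, C6 is singly bonded to C9, and C9 is double-bonded to C4. C6 and C9 hold one hydrogen each, and C4 is again a methylene end. The product `FC(F)(F)[C@]12CCC=C[C@@H]1CCCC2` has two fused six-membered rings.

As drawn, from left to right, this step is an intramolecular Diels-Alder reaction.

Comparing the two drawings, C4-C3 and C7-C1 form, so two bonds form and none breaks. C9-C6 rises to a double bond. C4-C9, C6-C7 and C3-C1 each drop to a single bond. C1, C7, C6, C9, C4 and C3 make up the ring with the double bond, and the other ring consists of C1, C7 and the chain. C1 ends with four carbon neighbours and no hydrogen, while C7 keeps its one hydrogen. C3 and C4 become ring methylene groups bonded to each other. The trifluoromethyl group stays on C1. The calculation follows the trans transition state.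

From these structures one would expect C4-C3, between two unsubstituted ends, to change before C7-C1. The forecaster reasoned that C7-C1 should lag, since it has to form at the carbon that becomes quaternary. The forecaster argued that the trifluoromethyl group would withdraw density and make C3 the natural site of first contact. The forecaster assumed that the unactivated diene would demand activation, while the tether and the trifluoromethyl group should lower the barrier again. The transition state should be central on the way from the reactant to the product. The forecaster inferred that both bonds would form through one saddle with no intermediate, so the path should run in one stage.

The path can now be followed from its reactant end. The level is B3LYP-D3(BJ)/def2-SVP in the gas phase and the energies are given in electronic energy, unless something else is named; a barrier is counted from the minimum at the reactant end of the path. The bond orders are of Wiberg's kind, in the IAO basis. The place to look at is the top of the climb, and the atoms to watch there are the two pairs that carry the new bonds.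

46% into the stretch of the path in which the bonds change, the electronic energy at B3LYP-D3(BJ)/def2-SVP in the gas phase stands at 17.9 kcal/mol above the minimum at the reactant end of the path; C4-C3 is 2.18 Å long (bond order 0.40), C7-C1 is 2.38 Å long (0.28). Where does the transition state lie? The transition state comes at 46% of the stretch of the path in which the bonds change. The blind forecast that the transition state would be central does not hold: judged by how far the bond changes have come, the transition state is early.

How high is this saddle? The climb comes to a barrier of 17.9 kcal/mol in electronic energy above the minimum at the reactant end of the path at B3LYP-D3(BJ)/def2-SVP in the gas phase, set beside a barrier of 23.1 kcal/mol in electronic energy above the minimum at the reactant end of the path at ωB97M-V/def2-TZVP//B3LYP-D3(BJ)/def2-SVP in the gas phase. On the height of the saddle: the blind forecast of 25.0 kcal/mol for the barrier in electronic energy above the minimum at the reactant end of the path at B3LYP-D3(BJ)/def2-SVP in the gas phase came out 7.1 kcal/mol too high.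

Do the two new bonds change together or one after the other? Both changes can be placed on the same stretch of the path. C4-C3 is half changed at 51% of the stretch of the path in which the bonds change, and C7-C1 is half changed at 59% of that stretch. The blind forecast that C4-C3 would change before C7-C1 along the path has the numbers leaning its way: they put C4-C3 ahead, though not by enough on every measure for a firm call.

The next place to look is the product side of the saddle, at the same two pairs of atoms and at the energy that goes with them. 99% into the stretch of the path in which the bonds change, the electronic energy at B3LYP-D3(BJ)/def2-SVP in the gas phase stands at 20.6 kcal/mol below the minimum at the reactant end of the path; C4-C3 is 1.59 Å long (bond order 0.98), C7-C1 is 1.79 Å long (0.87). At 99% of that stretch the path is not yet at its end: the energy there lies 13.4 kcal/mol above the minimum at the product end of the path. The step has a reaction energy of -34.0 kcal/mol in electronic energy between the minima at the two ends of the path at B3LYP-D3(BJ)/def2-SVP in the gas phase.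

How many stages does the path have? The blind forecast that the path would run in one stage holds: along the path the bonds change in one stage.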